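Seeing `c1(Br)c(sc2c(C)c([C@@]([O-:7])(OCC(F)(F)F)[NH+:5]3CCCC3)sc21)Br.c1c[c:8](=[O:10])[nH:1]cc1>>FC(F)(F)CO[C@]([OH:7])(c1sc2c(Br)c(Br)sc2c1C)[N:5]1CCCC1.c1cc[n:1][c:8]([OH:10])c1`, the forecaster pictured the pyridone as a carrier handing H1 to O7 and taking H5 from N5.

Before going on, my own reading of the drawing. In the substrate one carbon bears four groups: O7 with the formal minus charge, N5 with H5 and the formal plus charge, a trifluoroethoxy group, and a fused pair of five-membered sulfur rings carrying a methyl group and two bromines. N5 sits in a five-membered ring of its own. In the pyridone, H1 sits on N1, and C8 joins N1 and carries O10. Two bonds form and two break: O7-H1 and H5-O10 form, N5-H5 and N1-H1 break. In the products O7 carries the former H1, O10 carries the former H5, and N1 and N5 have no hydrogen.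

Now the forecast. In the gas phase the forecaster expected the separated charges on nearby atoms to be poorly stabilized. It reasoned that the alkoxide should be strongly basic and that the ammonium should be a strong acid. The forecaster concluded that neutralizing the charges should give a large driving force even after paying for the tautomer change. It reasoned that an early transition state should follow. The forecaster expected the barrier to be essentially the cost of compressing the ring of contacts and moving the first proton.

For the geometry, the forecaster judged the alkoxide to be the most powerful driver, so it expected the transfer of H1 to be the further advanced of the two. N1-H1 should therefore be clearly stretched from its usual length. The forecaster argued that electron density should build on O10 as N1 lost its proton, and that this density should pull H5 from N5. It expected H5 to lie closer to N5 at the saddle point, with H5-O10 shortened from the contact distance and short of a full bond.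

Now the calculation.

The drawing shows a proton relay via 2-pyridone that turns a zwitterionic tetrahedral adduct into the neutral form.

Both geometries and energies were taken from OrbMol v2, which is a neural network potential.

Energies are gas-phase electronic energy, measured from the reactant-side minimum; at the start of the path the molecules form a single complex.

For the energy balance, this step has a reaction energy of -1.7 kcal/mol between the minima at either end, the products staying together as one complex. At this level and between these minima, the step has a smaller driving force than the forecaster expected. Its height comes out as a 5.3 kcal/mol barrier. The blind forecast of 3.0 kcal/mol for the barrier lies 2.3 kcal/mol under the calculated value. The barrier is counted from one arrangement and conformer of the partners, and a lower one is not ruled out.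

On to the geometry, beginning on the substrate's side. The reactant has N5-H5 of length 1.05 Å at the reactant end of the path, and the saddle point has N5-H5 of length 1.14 Å in the transition state. The new bond to O7 shows an O7-H1 distance of 1.16 Å at the saddle point, set beside O7-H1 measuring 0.99 Å at the path's end.

The Wiberg bond orders were computed with GFN2-xTB. The substrate's side of the saddle point has O7-H1 with a bond order of 0.50 in the transition structure, along with N5-H5 with a bond order of 0.61. The pyridone's side has H5-O10 with a bond order of 0.28, N1-H1 with a bond order of 0.37 and O10-C8 with a bond order of 1.35.

Last, the two lengths on the pyridone's side. The new bond to O10 shows H5-O10 at 1.38 Å at the transition state, set beside H5-O10 measuring 1.00 Å at the path's end. The blind forecast of 1.45 Å for H5-O10 in the transition state is 0.07 Å longer than the calculated value. At N1, the reactant has N1-H1 measuring 1.05 Å at the reactant end, and the saddle point has an N1-H1 separation of 1.34 Å at the saddle point. The guess of 1.25 Å for N1-H1 is 0.09 Å shorter than the calculated value. The potential was fitted to ωB97M-V with def2-TZVPD. The energy of the saddle point was lowered by three tenths of a kcal/mol, to match DFT on steps of this kind. Electronic energies include no zero-point energy, and a hydrogen moves in this step.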